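`O=[c:3]1[o:9][n:6][c:8](-[c:5]2ccc(-c3ccccc3)o2)[o:2]1`

Take C5-N6, C5-C8, N6-O9 and C3-O2, the bonds to be made and broken in this reaction: `O=[c:3]1[o:9][n:6][c:8](-[c:5]2ccc(-c3ccccc3)o2)[o:2]1>>O=[C:3]=[O:9].c1ccc(-c2cc[c:5]([N:6]=[C:8]=[O:2])o2)cc1`. As drawn, from left to right, this step is a loss of carbon dioxide from a dioxazolone to an isocyanate (the Lossen type).

What do you have on the left? The reactant `O=[c:3]1[o:9][n:6][c:8](-[c:5]2ccc(-c3ccccc3)o2)[o:2]1` is built around a five-membered ring of C3, O9, N6, C8 and O2. Look at C3: it bears three oxygens, the two ring oxygens O9 and O2 and a carbonyl oxygen outside the ring. O9 is bonded to N6, and N6 to C8, and neither of the two atoms O9 and N6 bears anything else. What sits on C8? A furan ring, attached through its carbon C5, which stands next to the furan oxygen. The other carbon next to that oxygen bears a phenyl group.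

Now go through the changes with me. Of the four bonds you began with, three break and one forms. In the five-membered ring, C3-O2 breaks and N6-O9 breaks, so the ring opens at two places. C3 leaves with O9 and its carbonyl oxygen as carbon dioxide, `O=[C:3]=[O:9]`, and O9-C3 rises to a double bond. What happens at C5? C5-C8 breaks and C5-N6 forms, so the furan carbon once bonded to C8 is now bonded to N6. O2 stays on C8, and C8-O2 rises to a double bond. The new molecule, `[O:2]=[C:8]=[N:6][c:5]1ccc(-c2ccccc2)o1`, keeps its furan ring and phenyl group, and C5 now bears an isocyanate group, with N6 bonded to C8 and C8 to O2.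

On geometries from B3LYP-D3(BJ)/def2-SVP throughout: electronic energies in the gas phase, with barriers from the reactant at its lowest located minimum. The barrier of this step: 39.5 kcal/mol at B3LYP-D3(BJ)/def2-SVP; 43.5 kcal/mol at ωB97M-V/def2-TZVP; the move, +4.0 kcal/mol. Over 132 steps of the class, computed alike, that change has a median of +3.4 kcal/mol; its middle eight tenths run from +2.7 kcal/mol to +4.7 kcal/mol: this step lies inside that span. In eight of ten or more of these steps the class's median, added to the barrier at B3LYP-D3(BJ)/def2-SVP, gave the barrier at ωB97M-V/def2-TZVP to within 1.3 kcal/mol: on a next step of the class computed alike allow for that much. Tried on this step: 42.9 kcal/mol expected, 43.5 kcal/mol found at ωB97M-V/def2-TZVP: off by 0.6 kcal/mol, inside the allowance.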